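Bonds to make and break in `C[SiH:7](C)[C:5](c1ccc(C#N)cc1)=[O:3]>>C[SiH:7](C)[O:3][C:5]c1ccc(C#N)cc1`: Si7-O3 forms, Si7-C5 breaks. The step drawn here, read from left to right, is a 1,2-shift of silicon from carbon to oxygen in an acylsilane.

Left side first. The reactant is a carbonyl compound: C5 is double-bonded to O3 and has three neighbours, namely O3, Si7 and one ring carbon. O3 is terminal, bonded to C5 alone. Si7 has four neighbours here: C5, two methyl groups and one hydrogen. The ring is a benzene ring of six carbons. Its cyano group stands para to the carbon bonded to C5.

Now the right side. One molecule goes in and one comes out, with the same atoms, so the two sides are isomers. O3 is the bridge here, with two neighbours, Si7 and C5, which makes the oxygen an ether-type link. C5-O3 drops to a single bond. C5 keeps the ring carbon and O3 as its only neighbours and carries no hydrogen. Its two single bonds compare with four bonds to C5 on the left side, counting the double bond twice. As drawn, C5 is a neutral carbene carbon. Neither side carries a formal charge.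

The geometries come from B3LYP-D3(BJ)/def2-SVP and stay the same at both levels; a reaction energy is the difference between the reactant and the product, each at its lowest located minimum; the comparison is of electronic energies in the gas phase. This step's reaction energy is 23.4 kcal/mol at M06-2X/def2-TZVP and 24.0 kcal/mol at ωB97M-V/def2-TZVP: a shift of +0.6 kcal/mol. For this class (105 counted steps), the shift has its median at +0.6 kcal/mol; +0.3 kcal/mol to +0.8 kcal/mol holds eight of ten; this step, one of those counted, lies inside that span. With a further step of this class in hand, its reaction energy at M06-2X/def2-TZVP plus 0.6 kcal/mol stands for the one at ωB97M-V/def2-TZVP, give or take 0.3 kcal/mol (how far that span reaches from its median); it is the shift's spread that the margin measures: how near either level comes to the true value is another matter. On this step 23.4 kcal/mol plus 0.6 kcal/mol gives 24.0 kcal/mol, which is the value computed at ωB97M-V/def2-TZVP to the tenth.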